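`O=C/[CH:3]=[CH:8]\[CH2:7][O:9][C:5]#[N:1]>>O=C[C@H:3]([N:1]=[C:5]=[O:9])[CH:8]=[CH2:7]` is the formyl member; `C1CCC(/[CH:3]=[CH:8]\[CH2:7][O:9][C:5]#[N:1])C1>>C1CCC([C@@H:3]([N:1]=[C:5]=[O:9])[CH:8]=[CH2:7])C1` is the cyclopentyl member. Read from left to right, both reactions drawn here are of one class: each is a [3,3]-sigmatropic rearrangement of an allylic cyanate or thiocyanate to an isocyanate or isothiocyanate.

The single change between the two structures is the group on C3: a formyl group in the formyl member, a saturated five-membered carbon ring joined through one of its carbons in the cyclopentyl member. Nothing else differs. Each reactant is an allylic cyanate. N1 is triple-bonded to C5, C5 is singly bonded to O9, O9 sits on the methylene carbon C7, and C7 is joined to C8, which is double-bonded to C3. That makes an unbroken chain of six atoms running from N1 to C3. In both reactions N1-C3 forms and O9-C7 breaks. C8-C3 drops to a single bond, C7-C8 rises to a double bond, and C5-O9 rises to a double bond, while N1-C5, triple in the reactant, is a double bond in the product. The varied group sits directly on C3, an atom that gains a bond, and it keeps all its own bonds. Each product is an isocyanate: C3 now carries N1 of the isocyanate group, one hydrogen, the varied group and a vinyl group made of C8 and C7.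

A barrier means, for both members, the height above the reactant at its lowest located minimum; no lower barrier is named where the two lie within 1.0 kcal/mol; the kind of energy and the medium stay the same throughout: electronic energy, in the gas phase; the geometries come from B3LYP-D3(BJ)/def2-SVP for both levels. At M06-2X/def2-TZVP the calculation gives 24.0 kcal/mol for the formyl member and 21.5 kcal/mol for the cyclopentyl member: the two lie 2.5 kcal/mol apart, and the cyclopentyl member has the lower barrier. At ωB97M-V/def2-TZVP the barrier is 21.0 kcal/mol for the formyl member and 19.0 kcal/mol for the cyclopentyl member; the gap is 2.0 kcal/mol, and the lower barrier is the cyclopentyl member's. From M06-2X/def2-TZVP to ωB97M-V/def2-TZVP the formyl member's barrier moves by -3.0 kcal/mol and the cyclopentyl member's by -2.5 kcal/mol; the gap, the cyclopentyl member's barrier less the formyl member's, goes from -2.5 kcal/mol to -2.0 kcal/mol: a move of 0.5 kcal/mol. With 206 pairs of 148 reactions of this class counted, a single barrier moves by a median of 2.4 kcal/mol, the gap of a pair by a median of 0.2 kcal/mol, signs left aside; eight of ten gaps stay within 0.3 kcal/mol; 139 of the pairs have a gap that is called at M06-2X/def2-TZVP: at ωB97M-V/def2-TZVP the order is kept in 134 of these, turned round in none and too close to call in 5; this pair is one of those counted. If a further pair of this class is in question, what the gap is at M06-2X/def2-TZVP serves as the estimate at ωB97M-V/def2-TZVP, and eight of ten stay within 0.3 kcal/mol of that; a single barrier is another matter: its median move, 2.4 kcal/mol, is at least twice the gap's, 0.2 kcal/mol; how true either level is lies outside these numbers. Worked on this pair: a move of 0.5 kcal/mol, beyond the allowance of 0.3 kcal/mol; the order of the two holds, with the cyclopentyl member the lower at M06-2X/def2-TZVP as at ωB97M-V/def2-TZVP.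

How often such an estimate holds was counted on some computed cases of the class; for further cases it may hold less often.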